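`NC(=O)[C:7](CCCC/[CH:8]=[CH:2]/[CH:1]=[CH2:5])=[CH2:3]`

On C7 sit the amide group and a chain of four methylene groups, and C7 is doubly bonded to the end carbon C3. The chain runs on to C8, which is doubly bonded to C2, while C1 is doubly bonded to the end carbon C5. C2 and C1 are joined by a single bond. The step as drawn is `NC(=O)[C:7](CCCC/[CH:8]=[CH:2]/[CH:1]=[CH2:5])=[CH2:3]>>NC(=O)[C@@:7]12CCCC[C@H:8]1[CH:2]=[CH:1][CH2:5][CH2:3]2`.

As drawn, from left to right, this step is an intramolecular Diels-Alder reaction.

Which bonds change? Two bonds form, C5-C3 and C8-C7, and C1-C2 rises to a double bond, while C1-C5, C2-C8 and C3-C7 drop to single bonds. The product has two fused six-membered rings. At the saddle point the ring fusion is trans.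

What should the structures promise? The forecaster reasoned that the amide group would activate the double bond only mildly. It expected a cost at C7 because a quaternary centre forms there. It reasoned that the tether would constrain the approach, and it expected a barrier above that of an activated intermolecular case and below that of a fully unactivated one. The forecaster argued that trading two pi bonds for two sigma bonds should make the step strongly downhill. It expected the quaternary carbon and the lost conjugation of the amide to trim that gain.

How high is the barrier? Unless something else is named, an energy here is an electronic energy at ωB97M-V/def2-TZVP on geometries from B3LYP-D3(BJ)/def2-SVP in the gas phase, and a barrier is counted from the reactant at its lowest located minimum. The calculation arrives at a barrier in electronic energy above the reactant at its lowest located minimum at ωB97M-V/def2-TZVP//B3LYP-D3(BJ)/def2-SVP in the gas phase that comes to 27.2 kcal/mol. The blind forecast of 26.0 kcal/mol for the barrier in electronic energy above the reactant at its lowest located minimum at ωB97M-V/def2-TZVP//B3LYP-D3(BJ)/def2-SVP in the gas phase lies 1.2 kcal/mol under the calculated value and counts as a hit.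

What do the other kinds of energy make of the same saddle point? Zero-point energy is the energy of vibration that a molecule keeps even in its lowest vibrational state. With it included, the climb stands as a barrier in electronic energy with zero-point energy above the reactant at its lowest located minimum at ωB97M-V/def2-TZVP//B3LYP-D3(BJ)/def2-SVP in the gas phase that comes to 28.3 kcal/mol. Enthalpy brings a barrier in enthalpy above the reactant at its lowest located minimum at ωB97M-V/def2-TZVP//B3LYP-D3(BJ)/def2-SVP in the gas phase that comes to 26.9 kcal/mol. Free energy comes next, as a barrier in free energy (harmonic, 1 atm) above the reactant at its lowest located minimum at ωB97M-V/def2-TZVP//B3LYP-D3(BJ)/def2-SVP in the gas phase that comes to 31.0 kcal/mol. The treatment of low modes gives a barrier in free energy (low modes after Grimme, 1 atm) above the reactant at its lowest located minimum at ωB97M-V/def2-TZVP//B3LYP-D3(BJ)/def2-SVP in the gas phase that comes to 30.1 kcal/mol. A change of standard state yields a barrier in free energy (harmonic, 1 M) above the reactant at its lowest located minimum at ωB97M-V/def2-TZVP//B3LYP-D3(BJ)/def2-SVP in the gas phase that comes to 31.0 kcal/mol. Both changes at once give a barrier in free energy (low modes after Grimme, 1 M) above the reactant at its lowest located minimum at ωB97M-V/def2-TZVP//B3LYP-D3(BJ)/def2-SVP in the gas phase that comes to 30.1 kcal/mol.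

Seen from the level of the geometries, going from electronic energy to enthalpy at B3LYP-D3(BJ)/def2-SVP in the gas phase moves the barrier, counted from the reactant at its lowest located minimum, by 0.3 kcal/mol, which counts as about the same. There too, going from electronic energy to free energy (harmonic, 1 atm) at B3LYP-D3(BJ)/def2-SVP in the gas phase raises the barrier, counted from the reactant at its lowest located minimum, by 3.8 kcal/mol. Likewise on that footing, going from electronic energy to free energy (low modes after Grimme, 1 atm) at B3LYP-D3(BJ)/def2-SVP in the gas phase raises the barrier, counted from the reactant at its lowest located minimum, by 2.9 kcal/mol.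

What do other levels give on the same geometries? Keeping the structures of the saddle point and of the minima on both sides as B3LYP-D3(BJ)/def2-SVP gave them, the barrier in electronic energy above the reactant at its lowest located minimum in the gas phase is 21.9 kcal/mol at B3LYP-D3(BJ)/def2-SVP, 21.6 kcal/mol at B3LYP-D3(BJ)/6-31G(d), 26.5 kcal/mol at M06-2X/def2-TZVP, 28.8 kcal/mol at ωB97X-D/def2-TZVP and 27.2 kcal/mol at ωB97M-V/def2-TZVP. Taken one by one, in electronic energy in the gas phase, the change from B3LYP-D3(BJ)/def2-SVP to B3LYP-D3(BJ)/6-31G(d)//B3LYP-D3(BJ)/def2-SVP moves the barrier, counted from the reactant at its lowest located minimum, by 0.3 kcal/mol, which counts as about the same. Next, in electronic energy in the gas phase, the change from B3LYP-D3(BJ)/def2-SVP to M06-2X/def2-TZVP//B3LYP-D3(BJ)/def2-SVP raises the barrier, counted from the reactant at its lowest located minimum, by 4.6 kcal/mol. Then in electronic energy in the gas phase, the change from B3LYP-D3(BJ)/def2-SVP to ωB97X-D/def2-TZVP//B3LYP-D3(BJ)/def2-SVP raises the barrier, counted from the reactant at its lowest located minimum, by 6.9 kcal/mol.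

Where does the step lead? The path ends with a reaction energy in electronic energy between the minima at the two ends of the path at ωB97M-V/def2-TZVP//B3LYP-D3(BJ)/def2-SVP in the gas phase that comes to -35.7 kcal/mol. The geometry's own level has a reaction energy in electronic energy between the minima at the two ends of the path at B3LYP-D3(BJ)/def2-SVP in the gas phase that comes to -31.8 kcal/mol. The two sides show a reaction energy in electronic energy between the separate, relaxed molecules of the two sides at ωB97M-V/def2-TZVP//B3LYP-D3(BJ)/def2-SVP in the gas phase that comes to -40.8 kcal/mol. The blind forecast of -38.0 kcal/mol for the reaction energy in electronic energy between the separate, relaxed molecules of the two sides at ωB97M-V/def2-TZVP//B3LYP-D3(BJ)/def2-SVP in the gas phase lies 2.8 kcal/mol over the calculated value.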